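How do the bonds change along the path of the step `[CH:7]#[CH:5].CCO[BH:4]OCC>>CCO[B:4](OCC)[CH:7]=[CH2:5]`, and how high is its barrier?

B4 carries two ethoxy groups and the hydrogen H4. C7 and C5 are joined by a triple bond, and each bears one hydrogen of its own. Two bonds form, C7-B4 and C5-H4, and one breaks, B4-H4. C7-C5 is drawn triple on the left and double on the right. As drawn, from left to right, this step is a hydroboration of an alkyne by a free monomeric borane, boron and hydrogen adding to one side over four centres.

From these structures the forecaster reasoned that the oxygen lone pairs of the ethoxy groups would feed the empty orbital on B4. That donation should be partly given up as boron engaged the triple bond, so the barrier should be much higher than for an electron-poor borane. The forecaster expected the attack of boron on the triple bond to lead, with C7-B4 changing before C5-H4. H4 should stay on boron during that attack, and C5-H4 would form only on the descent toward the product. The forecaster judged that the reorganisation of bonding at boron would place the transition state midway between complex and product. It assumed one continuous motion with no hidden intermediate, and that the path would run in one stage.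

For the energies that follow, the level is B3LYP-D3(BJ)/def2-SVP in the gas phase and the energies are given in electronic energy, unless something else is named; a barrier is counted from the complex of the two partners. For the bond changes, by bond order is meant the Wiberg bond order in the IAO basis.

Watch C7-B4, C5-H4 and B4-H4 on the climb: 26% into the stretch of the path in which the bonds change, the electronic energy at B3LYP-D3(BJ)/def2-SVP in the gas phase stands at 30.6 kcal/mol above the complex of the two partners; C7-B4 is 2.06 Å long (bond order 0.26), C5-H4 is 2.12 Å long (0.02), B4-H4 is 1.22 Å long (0.88).

Where does the transition state lie? The transition state comes at 48% of the stretch of the path in which the bonds change. For its position, the blind forecast that the transition state would be central does not hold: the three forming and breaking bonds have made 33% of their change in bond order at the transition state, on average: by that measure (under 40% early, over 60% late) it is early; where it lies on the way, in per cent of the stretch, is another measure.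

Which of C7-B4 and C5-H4 changes ahead of the other? The blind forecast that C7-B4 would change before C5-H4 along the path has the numbers leaning in its favour: they put C7-B4 ahead, though not by enough on every measure for a firm call. At the transition state, C7-B4 is further along than C5-H4, and at the transition state, C7-B4 is further along than B4-H4. Bond by bond, C7-B4 reaches half of its change at 46% of the stretch of the path in which the bonds change; C5-H4 reaches half of its change at 62% of that stretch; B4-H4 reaches half of its change at 59% of that stretch.

In the calculation the climb to the transition state comes out as a 39.7 kcal/mol barrier in electronic energy above the complex of the two partners at ωB97M-V/def2-TZVP//B3LYP-D3(BJ)/def2-SVP in the gas phase. Beside it stands a 38.2 kcal/mol barrier in electronic energy above the complex of the two partners at B3LYP-D3(BJ)/def2-SVP in the gas phase. The blind forecast of 28.0 kcal/mol for the barrier in electronic energy above the complex of the two partners at B3LYP-D3(BJ)/def2-SVP in the gas phase lies 10.2 kcal/mol under the calculated value.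

How many stages does the path run in? The blind forecast that the path would run in one stage holds: the path runs in one stage.

Then look again at C7-B4, C5-H4 and B4-H4: 98% into the stretch of the path in which the bonds change, the electronic energy at B3LYP-D3(BJ)/def2-SVP in the gas phase stands at 9.6 kcal/mol below the complex of the two partners; C7-B4 is 1.55 Å long (bond order 0.92), C5-H4 is 1.11 Å long (0.90), B4-H4 is 2.02 Å long (0.04).

At 98% of that stretch the path is not yet at its end: the energy there lies 38.5 kcal/mol above the minimum at the product end of the path. The step has a -48.1 kcal/mol reaction energy in electronic energy between the minima at the two ends of the path at B3LYP-D3(BJ)/def2-SVP in the gas phase.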